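The groups at the reacting atoms can be read off the drawing of the step, `c1ccc([C:5]([O:1][CH2:4][CH:8]=[CH2:2])=[S:7])nc1>>c1ccc([C:5](=[O:1])[S:7][CH2:2][CH:8]=[CH2:4])nc1`. As drawn, from left to right, this step is a concerted [3,3] rearrangement of an O-allylic thiono compound to the S-allylic thiolo compound. In the reactant, `[CH2:2]=[CH:8][CH2:4][O:1][C:5](=[S:7])c1ccccn1`, C5 has three neighbours: S7 through a double bond, O1 through a single bond, and a pyridine ring, attached through the ring carbon next to the ring nitrogen. The ring therefore stands directly on C5, the carbon that links both heteroatoms, and its nitrogen lies two bonds from C5. O1 carries the allyl group, whose three carbons run C4, C8, C2. C4 is a methylene bonded to O1, C8 is an alkene carbon with one hydrogen, and C2 is the terminal methylene of the C8-C2 double bond. Apart from hydrogen, the allyl chain carries no substituent. S7 has C5 as its sole neighbour.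

In the product, `[CH2:4]=[CH:8][CH2:2][S:7][C:5](=[O:1])c1ccccn1`, C5 still bears the pyridine ring, and both heteroatoms remain on it, but O1 is now the doubly bonded atom and S7 the singly bonded one. S7 carries the allyl group through C2, and C4 has become the terminal methylene. Reactant and product thus hold the same groups, joined differently.

Two drawn changes link the ends of the chain to the heteroatoms: S7-C2 forms and O1-C4 breaks. The remaining bonds of the chain and of the central carbon change along with them. C5-O1 rises to a double bond, and S7-C5 drops to a single bond. C4-C8 rises to a double bond, and C8-C2 drops to a single bond. The carbon-sulfur double bond of the reactant is thereby exchanged for the carbon-oxygen double bond of the product, and the alkene moves to the other end of the chain. The pyridine ring changes none of its bonds as drawn. At the saddle point the reacting atoms form a ring of six atoms, running from O1 to C4, C8, C2, S7, C5 and back to O1, and its shape is a boat.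

Counted from the minimum at the reactant end of the path, the energies are electronic, at B3LYP-D3(BJ)/def2-SVP in the gas phase; how far a bond has come is measured by the share made of its change in Wiberg bond order from end to end of the path. 27.5 kcal/mol is the barrier, -9.4 kcal/mol the reaction energy. At the saddle point S7-C2 measures 2.55 Å (bond order 0.33) and O1-C4 measures 1.91 Å (bond order 0.41). At the saddle point the two forming and breaking bonds have come 44% of their way on the mean; its class, 205 steps computed alike, has a median of 42%, with eight of ten from 40% to 44%: this step lies at the upper edge of that span, within a point of its end. Cut in two at their median reaction energy, -11.7 kcal/mol, these steps part so: the more downhill half has its saddle points at a median of 41%, the other half at 43%: 2 points apart, the more downhill half the less far along, but step by step the tie is weak (a correlation of +0.47 between reaction energy and progress; under +0.50): in this class the two halves do not part clearly; this step is of the less downhill half. Its class beside two others computed alike, in the order of their median reaction energies; each gives that median and the median of how far the bonds have come at the saddle points: a 1,3-dipolar cycloaddition of a nitrile ylide to an alkene, 171 steps: -61.9 kcal/mol, 23%; this step's class, 205 steps: -11.7 kcal/mol, 42%; a four-centre beta-elimination of a 2-substituted ethylsilane, 117 steps: -7.2 kcal/mol, 54%. In 0 of every 100 steps of this step's class the bond that stands in S7-C2's place is further along at the saddle point than the one in O1-C4's, in 77 the other way round; in 23 the two are level or no call can be made; in this step O1-C4 is the further along. Eight of ten or more of the steps of this step's class keep within 2 points of its median; allow for as much on a next step of the class. At the more reliable ωB97M-V/def2-TZVP the median reaction energy for the 1,3-dipolar cycloaddition of a nitrile ylide to an alkene would be about -70 kcal/mol in place of -61.9 kcal/mol.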